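Here is the step on the board: `O=[C:3]=[C:1](Cl)Cl.CN(C)C(=O)C[C:9]#[CH:2]>>CN(C)C(=O)C[C:9]1=[CH:2][C:1](Cl)(Cl)[C:3]1=O`. On the left, C1 carries two chlorines and is double-bonded to C3, and C3 carries the oxygen. In the partner molecule, C2 is the alkyne carbon with the hydrogen on it, and C9 carries a methylene that links it to the dimethylamide group. Reading across the arrow, we see that two bonds form, C1-C2 and C3-C9. C1-C3 drops to a single bond, and the triple bond C9-C2 is drawn double on the right. The product holds a ring of four carbons. The step drawn here, read from left to right, is a [2+2] cycloaddition of a ketene with an alkyne to a cyclobutenone.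

We take the saddle point and the minima on both sides as optimised at B3LYP-D3(BJ)/def2-SVP. Every other level we write up here is a single point on those geometries. So we have three questions on the board. How high is the barrier? What is the reaction energy? And how far do these numbers differ from one level to the next?

Here the level is B3LYP-D3(BJ)/def2-SVP in the gas phase, energies are told in electronic energy and a barrier is measured from the separated molecules, save where something else is named. For the saddle point, the calculation arrives at a barrier of 10.7 kcal/mol at B3LYP-D3(BJ)/def2-SVP in the gas phase, in electronic energy, above the separated molecules. Across the whole step we have a -59.5 kcal/mol reaction energy at B3LYP-D3(BJ)/def2-SVP in the gas phase, in electronic energy, between the separate, relaxed molecules of the two sides.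

Now we keep the geometries and change the level, starting with the other B3LYP name on our list. This single point yields a barrier of 16.2 kcal/mol at B3LYP/6-31G(d)//B3LYP-D3(BJ)/def2-SVP in the gas phase, in electronic energy, above the separated molecules. For the whole step, we write down a -54.7 kcal/mol reaction energy at B3LYP/6-31G(d)//B3LYP-D3(BJ)/def2-SVP in the gas phase, in electronic energy, between the separate, relaxed molecules of the two sides. With B3LYP-D3(BJ)/def2-SVP as the reference, B3LYP/6-31G(d)//B3LYP-D3(BJ)/def2-SVP gives a barrier, counted from the separated molecules, that is 5.5 kcal/mol higher, in electronic energy in the gas phase.

We turn next to another functional on the same basis set, and for the saddle point we note a barrier of 7.6 kcal/mol at PBE0-D3(BJ)/def2-SVP//B3LYP-D3(BJ)/def2-SVP in the gas phase, in electronic energy, above the separated molecules. Its entry for the whole step is a -68.4 kcal/mol reaction energy at PBE0-D3(BJ)/def2-SVP//B3LYP-D3(BJ)/def2-SVP in the gas phase, in electronic energy, between the separate, relaxed molecules of the two sides. With B3LYP-D3(BJ)/def2-SVP as the reference, PBE0-D3(BJ)/def2-SVP//B3LYP-D3(BJ)/def2-SVP gives a barrier, counted from the separated molecules, that is 3.1 kcal/mol lower, in electronic energy in the gas phase.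

The last name on our list brings a new functional and a new basis set, and what we note down for the saddle point is a barrier of 17.8 kcal/mol at ωB97M-V/def2-TZVP//B3LYP-D3(BJ)/def2-SVP in the gas phase, in electronic energy, above the separated molecules. Beside it goes a -56.4 kcal/mol reaction energy at ωB97M-V/def2-TZVP//B3LYP-D3(BJ)/def2-SVP in the gas phase, in electronic energy, between the separate, relaxed molecules of the two sides. With B3LYP-D3(BJ)/def2-SVP as the reference, ωB97M-V/def2-TZVP//B3LYP-D3(BJ)/def2-SVP gives a barrier, counted from the separated molecules, that is 7.1 kcal/mol higher, in electronic energy in the gas phase.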